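Let us put `[H]/N=[CH:2]/OC[C:5](=O)[NH2:4]` on the board and begin where the forecaster began. The forecaster thought that nothing in this step would look like a simple proton transfer. It reasoned that the hydrogen on C2 should not be acidic and that the nitrogen meant to take it up would be a reluctant partner inside its amide. The forecaster judged that the two trigonal carbons should be poorly paired as nucleophile and electrophile. The forecaster pictured the small ring of the product as costly and expected the stabilisation of the amide to be given up. The forecaster concluded that the step should be strongly uphill, that the barrier should be very large, and that the transition state would be late and close in look to the product. For the hydrogen to reach N4, the forecaster argued that its bond to C2 would have to be stretched substantially. The forecaster thought that the link from the amide nitrogen to the carbonyl carbon should be largely cleaved at the saddle point, so that the carbonyl carbon could take the new bond.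

Now we read the drawing for ourselves. The whole change is `[H]/N=[CH:2]/OC[C:5](=O)[NH2:4]>>[H]/N=[C:2]1/OC[C:5]1=O.[NH3:4]`. C2 carries H2, an imine nitrogen and the ether oxygen. That oxygen leads over a methylene group to C5, the carbonyl carbon that bears N4. C2-H2 breaks and N4-C5 breaks. N4-H2 forms and C5-C2 forms. Ammonia leaves, `[NH3:4]`, and what stays is `[H]/N=[C:2]1/OC[C:5]1=O`, a ring of four atoms as drawn. At the saddle point the reacting atoms C2, H2, N4 and C5 make a ring of four atoms as well.

We start with the hydrogen. In the optimised structures we find a C2-H2 distance of 1.11 Å at the reactant end of the path and a C2-H2 distance of 1.77 Å at the transition state. On this length, the forecast of 1.35 Å for C2-H2 is 0.42 Å shorter than the calculated value. The receiving side shows an N4-H2 distance of 1.09 Å, against an N4-H2 distance of 1.02 Å at the product end of the path.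

Next comes the amide link. The calculation has an N4-C5 distance of 1.36 Å at the reactant end of the path and an N4-C5 distance of 1.59 Å at the transition state. The forecast of 1.90 Å for N4-C5 is 0.31 Å longer than the calculated value. The ring closure itself stands at a C5-C2 distance of 2.38 Å, to be set beside a C5-C2 distance of 1.53 Å at the product end of the path.

What moves along the reaction coordinate? The saddle point carries a single imaginary frequency of 704i cm-1, and of the stretching of the four forming and breaking bonds in the imaginary mode, C2-H2 makes up 80%.

Lengths are one gauge; bond orders are another, and here by bond order is meant the Wiberg bond order in the IAO basis, by charge the IAO charge. For the pair of bonds to hydrogen, C2-H2 stands at 79% of its change in bond order at the transition state, and N4-H2 stands at 70% of its change in bond order. For the pair at the carbonyl carbon, N4-C5 stands at 40% of its change in bond order, and C5-C2 stands at 21% of its change in bond order. Over the set, on average the four forming and breaking bonds stand at 53% of their change in bond order. Where that places the saddle point along the path: the blind forecast that the transition state would be late does not hold: the saddle point is central.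

That leaves the height of the climb. A word on convention: energies are given in electronic energy at B3LYP-D3(BJ)/def2-SVP in the gas phase, unless something else is named, and a barrier is counted from the minimum at the reactant end of the path. Between the two ends the computed path has a 32.7 kcal/mol reaction energy in electronic energy between the minima at the two ends of the path at B3LYP-D3(BJ)/def2-SVP in the gas phase. At the top we arrive at a 79.2 kcal/mol barrier in electronic energy above the minimum at the reactant end of the path at B3LYP-D3(BJ)/def2-SVP in the gas phase. Set against that value, the blind forecast of 70.0 kcal/mol for the barrier in electronic energy above the minimum at the reactant end of the path at B3LYP-D3(BJ)/def2-SVP in the gas phase lies 9.2 kcal/mol under the calculated value.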